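Notes to self on this step. What the forecaster could see: the structures, which bonds change, the level, the medium and what was asked. What it could not see: any number from the calculation.

The step with its labels: `[CH:6]#[N+:2][CH2-:8].c1ccc([C:1]#[CH:7])nc1>>c1ccc([C:1]2=[CH:7][CH:6]=[N:2][CH2:8]2)nc1`

The step drawn here, read from left to right, is a 1,3-dipolar cycloaddition of a nitrile ylide to an alkyne.

Partner A is `[CH:6]#[N+:2][CH2-:8]`, which bears N2, C6 and C8, and partner B is `[CH:7]#[C:1]c1ccccn1`, which bears C1 and C7. In partner A, N2 sits between C6 and C8. In partner B, C1 carries the pyridine ring and C7 is the terminal alkyne carbon. C6-C7 and C8-C1 are the two bonds that form. The product holds a new five-membered ring.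

The forecaster reasoned that a nitrile ylide should react eagerly because its frontier orbital would lie high and its linear shape would bend easily. It expected the pyridyl ring to lower the acceptor orbital of the alkyne and to make C7 the more electrophilic carbon. It expected the nucleophilic density of the dipole to sit mainly at C8, a premise that is probably mistaken, since the nucleophilic end of a nitrile ylide is usually the nitrile carbon, here C6. On that premise, the forecaster argued that the drawn pairing would keep C7 and C8 apart and should raise the barrier somewhat, but it expected the reactivity of the ylide to keep the barrier low. The forecaster reasoned that the step should release a great deal of energy, so the transition state should come early, with both forming bonds long. It expected C6-C7 to be the shorter contact, since C7 should be the more electrophilic alkyne carbon and C6, on the same probably mistaken view of the dipole, an electron-deficient nitrilium carbon. It expected C8-C1 to stay longer because C1 should be less electrophilic.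

Now the calculation. The optimised saddle point has a single imaginary frequency of 386i cm-1, and along the path the bonds change in one stage. Its geometry has C6-C7 at 2.37 Å at the transition state. The forecast of 2.25 Å for C6-C7 came out 0.12 Å too short, which counts as a hit. At the other end of the dipole, the structure has C8-C1 at 2.53 Å. The forecast of 2.40 Å for C8-C1 came out 0.13 Å too short, which counts as a hit. For comparison, the computed path ends with C6-C7 at 1.47 Å at the product end of the path and C8-C1 at 1.51 Å.

Next, how far the bonds have come. The charges are IAO charges and the bond orders are of Wiberg's kind, in the IAO basis, at B3LYP-D3(BJ)/def2-SVP. The forming bonds carry a C6-C7 bond order of 0.25 at the transition state and a C8-C1 bond order of 0.17. Inside the partners, the same structure has a C7-C1 bond order of 2.58 and an N2-C8 bond order of 1.52. In terms of progress, C6-C7 stands at 22% of its change in bond order, and C8-C1 stands at 16% of its change in bond order. The two forming bonds have made 19% of their change in bond order on average. The blind forecast that the transition state would be early holds: this is an early transition state.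

On the frontier orbitals, the gap from the HOMO of partner A to the LUMO of partner B at B3LYP-D3(BJ)/def2-SVP, 4.3 eV, is smaller than the gap from the HOMO of partner B to the LUMO of partner A at B3LYP-D3(BJ)/def2-SVP, 6.4 eV. As for charge, partner A has given up 0.14 e of charge at the transition state, and partner B has taken up 0.14 e of charge at the transition state.

Energies last. For the numbers below, unless the sentence names something else, read every energy as electronic energy at PBE0-D3(BJ)/def2-TZVP on geometries from B3LYP-D3(BJ)/def2-SVP in the gas phase and every barrier as measured from the separated molecules. The step as drawn comes with a reaction energy that comes to -103.5 kcal/mol in electronic energy between the separate, relaxed molecules of the two sides at PBE0-D3(BJ)/def2-TZVP//B3LYP-D3(BJ)/def2-SVP in the gas phase. For the cost of reaching the saddle point, the 8.9 kcal/mol of electronic energy to distort partner A, the 6.1 kcal/mol of electronic energy to distort partner B and the electronic interaction energy of -11.8 kcal/mol between them add up to the barrier of 3.2 kcal/mol in electronic energy above the separated molecules at B3LYP-D3(BJ)/def2-SVP in the gas phase. The calculation then gives a 3.4 kcal/mol barrier in electronic energy above the separated molecules at PBE0-D3(BJ)/def2-TZVP//B3LYP-D3(BJ)/def2-SVP in the gas phase. The blind forecast of 9.0 kcal/mol for the barrier in electronic energy above the separated molecules at PBE0-D3(BJ)/def2-TZVP//B3LYP-D3(BJ)/def2-SVP in the gas phase came out 5.6 kcal/mol too high.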